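Looking at `c1ccc([CH:8]=[N+:2]=[N-:7])cc1.COCC[C:5]#[CH:3]>>COCC[C:5]1=[CH:3][N:7]=[N:2][C@@H:8]1c1ccccc1`, the forecaster thought the carbon end of the diazo group would be the nucleophilic end. As drawn, from left to right, this step is a 1,3-dipolar cycloaddition of a diazo compound to an alkyne. Partner A is `[N-:7]=[N+:2]=[CH:8]c1ccccc1`, which bears N2, N7 and C8, and partner B is `[CH:3]#[C:5]CCOC`, which bears C3 and C5.

As drawn, C8 carries the phenyl ring and C5 carries the methoxyethyl chain, while C3 is the terminal alkyne carbon and N7 the outer nitrogen. The new bonds are C8-C5 and N7-C3, and they close a five-membered ring of C8, C5, C3, N7 and N2. C8-N2 drops to a single bond, and the ring keeps one carbon-carbon double bond and one nitrogen-nitrogen double bond.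

The forecaster reasoned that a diazo carbon would normally bond to the less substituted alkyne carbon. Pairing C8 with C5 was therefore expected to be the less favourable way round, with a poorer electronic match. The forecaster expected the phenyl ring on C8 and the chain on C5 to get in each other's way and push the barrier up. It also reasoned that the phenyl ring would stabilise the diazo compound and make it less reactive. It thought alkynes would be slightly less reactive partners than alkenes. From these points the forecaster guessed a figure for the barrier above the complex of the two partners.

For the geometry, the forecaster reasoned that the carbon end would lead the attack. It expected C8-C5 to be the shorter of the two forming bonds at the transition state. The forecaster expected a strongly exothermic step with both new bonds still some way from their final lengths; it concluded that the transition state would be central.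

Now to the calculation. The path runs in one stage, through a saddle point with a single imaginary frequency of 465i cm-1. C8-C5 makes up 56% of the stretching of the two forming bonds in the imaginary mode, and N7-C3 makes up 44% of the stretching of the two forming bonds in the imaginary mode.

The optimised structure has C8-C5 measuring 2.28 Å at the transition state. The forecast of 2.25 Å for C8-C5 came out 0.03 Å too short, which counts as a hit. The nitrogen end of the ring shows N7-C3 measuring 2.23 Å, and the forecast of 2.45 Å for N7-C3 came out 0.22 Å too long. The product has C8-C5 measuring 1.51 Å at the product end of the path and N7-C3 measuring 1.42 Å.

How far have the bonds come at the saddle point? By bond order is meant the Wiberg bond order in the IAO basis, by charge the IAO charge, at B3LYP-D3(BJ)/def2-SVP. The two new bonds show C8-C5 with a bond order of 0.29 at the transition state and N7-C3 with a bond order of 0.29. The bonds of the two partners stand at C8-N2 with a bond order of 1.26, C5-C3 with a bond order of 2.53 and N7-N2 with a bond order of 2.27. C8-C5 stands at 29% of its change in bond order, and N7-C3 stands at 26% of its change in bond order. At the transition state, C8-C5 and N7-C3 are about equally far along. On average the two forming bonds stand at 28% of their change in bond order at the transition state. On the look of the saddle point, the blind forecast that the transition state would be central does not hold: the transition state is early.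

Turning to the orbitals, the gap from the HOMO of partner B to the LUMO of partner A at B3LYP-D3(BJ)/def2-SVP, 5.1 eV, is smaller than the gap from the HOMO of partner A to the LUMO of partner B at B3LYP-D3(BJ)/def2-SVP, 6.5 eV. As for the flow of charge, partner A has given up 0.08 e of charge at the transition state, and partner B has taken up 0.08 e of charge at the transition state.

Now the energies. The setting, unless another is named: electronic energy, ωB97M-V/def2-TZVP//B3LYP-D3(BJ)/def2-SVP, the gas phase, with a barrier measured from the complex of the two partners. Over the step the calculation gives a reaction energy that comes to -46.3 kcal/mol between the minima at the two ends of the path, in electronic energy at ωB97M-V/def2-TZVP//B3LYP-D3(BJ)/def2-SVP in the gas phase. Bending the two molecules into their saddle-point shapes has its price, and the electronic distortion energy of partner B at B3LYP-D3(BJ)/def2-SVP in the gas phase, 12.2 kcal/mol, is smaller than that of partner A, 18.6 kcal/mol. Breaking the climb into its parts, the 18.6 kcal/mol of electronic energy to distort partner A, the 12.2 kcal/mol of electronic energy to distort partner B and the electronic interaction energy of -16.5 kcal/mol between them add up to the barrier of 14.3 kcal/mol in electronic energy above the separated molecules at B3LYP-D3(BJ)/def2-SVP in the gas phase. For the step itself, the calculation arrives at a barrier that comes to 22.6 kcal/mol above the complex of the two partners, in electronic energy at ωB97M-V/def2-TZVP//B3LYP-D3(BJ)/def2-SVP in the gas phase. The blind forecast of 19.0 kcal/mol for the barrier in electronic energy above the complex of the two partners at ωB97M-V/def2-TZVP//B3LYP-D3(BJ)/def2-SVP in the gas phase came out 3.6 kcal/mol too low.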